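Start with the groups on and next to the reacting atoms in `C[N+:8](=[CH2:9])[N-:1]C(=O)C(F)(F)F.CO[C:7](C)=[CH2:4]>>CO[C@:7]1(C)[CH2:9][N:8](C)[N:1](C(=O)C(F)(F)F)[CH2:4]1`. As drawn, from left to right, this step is a 1,3-dipolar cycloaddition of an azomethine imine to an alkene. One molecule, `[CH2:9]=[N+:8](C)[N-:1]C(=O)C(F)(F)F`, has a chain of three atoms: C9, N8 and N1. C9 is a methylene end with a double bond to N8. N8 is the middle atom of the chain, and it carries a methyl group and the formal plus charge. N1 carries the formal minus charge and is bonded to a trifluoroacetyl group through that group's carbonyl carbon, with three fluorines on the carbon beyond the carbonyl. The other molecule, `[CH2:4]=[C:7](C)OC`, has its double bond between C4 and C7. C4 is a methylene end with no substituent. C7 holds a methyl group and a methoxy group, the latter bonded through its oxygen. To reach the product, `CO[C@:7]1(C)[CH2:9][N:8](C)[N:1](C(=O)C(F)(F)F)[CH2:4]1`, two bonds form: C9-C7 is one new bond and N1-C4 is the other. C9-N8 drops to a single bond, and C7-C4 drops to a single bond. The product has a ring of five atoms and is drawn with no formal charge on N8 or N1. C7 now has four different groups on it, and the product is drawn as one of its two mirror forms. Barriers are told in electronic energy, at B3LYP-D3(BJ)/def2-SVP; the structures are the gas-phase ones throughout, and a solvent model is laid on them in single-point calculations; the zero of every barrier is the separated molecules. From the gas phase to a conductor-like polarizable continuum model of acetonitrile this step's barrier goes from 13.0 kcal/mol to 16.5 kcal/mol: the change of medium shifts the barrier by +3.5 kcal/mol. Taking the 221 counted steps of the class together, the shifts centre on a median of +3.0 kcal/mol, with eight of ten inside +1.4 kcal/mol to +5.1 kcal/mol; this step, itself counted, lies within that span. If a further step of this class is in question, add 3.0 kcal/mol to its barrier in the gas phase to estimate the one in the conductor-like model of acetonitrile, in most cases within 2.1 kcal/mol, the farthest that the span runs from its median; no error of a continuum model is in that margin, only the spread of the shift; the margin of this class is larger than half of its median shift (2.1 kcal/mol against 3.0 kcal/mol): in eight of ten counted steps the barrier shifts the same way, by +1.4 kcal/mol at one end and +5.1 kcal/mol at the other. This step's barrier by the rule is 13.0 kcal/mol plus 3.0 kcal/mol, which is 16.0 kcal/mol; computed in the conductor-like model of acetonitrile, the barrier is 16.5 kcal/mol; the gap, 0.5 kcal/mol, lies inside the margin; with nothing added the gap would be 3.5 kcal/mol.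

How often such an estimate holds was counted on some computed cases of the class; for further cases it may hold less often.

B3LYP-D3(BJ)/def2-SVP puts this step's gas-phase barrier too low: on the same geometries ωB97M-V/def2-TZVP gives 20.0 kcal/mol.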